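A forecaster handed the structures alone would look at once to the ester group on the azide nitrogen. The reaction as drawn is `COC(=O)[N:8]=[N+:1]=[N-:5].C/[CH:6]=[CH:3]\C1OCCO1>>COC(=O)[N:8]1[N:1]=[N:5][C@@H:3](C2OCCO2)[C@H:6]1C`. The step drawn here, read from left to right, is a 1,3-dipolar cycloaddition of an azide to an alkene. Partner A is `COC(=O)[N:8]=[N+:1]=[N-:5]`, which bears N1, N5 and N8, and partner B is `C/[CH:6]=[CH:3]\C1OCCO1`, which bears C3 and C6. In partner A the ester group stands on N8, N1 is the central nitrogen and N5 is the terminal one. In partner B, C3 carries the dioxolane ring and C6 carries the methyl group, and the two substituents are drawn cis across the double bond. N8 joins C6 and N5 joins C3. Two new bonds form, and a five-membered ring closes through N8, N1, N5, C3 and C6. In the product N8-N1 drops to a single bond, C6-C3 drops to a single bond, and a double bond joins N1 to N5.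

The forecaster reasoned that the ester group would make the azide electron-poor. It reasoned that the azide should then act as the acceptor and the alkene as the donor. The forecaster judged the alkene only weakly activated. It expected the methyl group to be a mild donor and the acetal carbon to withdraw inductively. The larger lobe of the alkene's donor orbital should lie at C3. The terminal nitrogen N5 should be the more electrophilic end of such an azide. The forecaster concluded that N5-C3 should be the shorter forming bond at the transition state and that N8-C6 should be the longer. The cis arrangement and the acetal ring should add some cost to the climb. The forecaster expected an ordinary barrier for want of strong polarisation in the alkene. Counted from the complex of the two partners, the barrier should also include the association that would have to be given up. The forecaster concluded that the transition state would be central.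

In the calculation, the path has a single stage. The reacting atoms at the transition state form a ring of five atoms. The optimised structure has N8-C6 at 2.21 Å at the transition state. The forecast of 2.30 Å for N8-C6 proved 0.09 Å too long, which counts as a hit. At the carbon bearing the dioxolane ring, the same structure has N5-C3 at 2.16 Å. The forecast of 2.15 Å for N5-C3 proved 0.01 Å too short, which counts as a hit. N5-C3 at the transition state, 2.16 Å, is shorter than N8-C6, 2.21 Å. The closed ring of the product has N8-C6 at 1.47 Å at the product end of the path and N5-C3 at 1.48 Å.

How far have the bonds come at the saddle point? By bond order is meant the Wiberg bond order in the IAO basis, by charge the IAO charge, at B3LYP-D3(BJ)/def2-SVP. The two new bonds show N8-C6 with a bond order of 0.27 at the transition state and N5-C3 with a bond order of 0.34. Within the partners the same structure shows N8-N1 with a bond order of 1.35, C6-C3 with a bond order of 1.53 and N1-N5 with a bond order of 2.15. N8-C6 stands at 29% of its change in bond order, and N5-C3 stands at 35% of its change in bond order. On average the two forming bonds stand at 32% of their change in bond order, with a synchronicity of 0.91 at the transition state. The blind forecast that the transition state would be central does not hold: the saddle point is early.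

Between the partners, partner A has taken up 0.13 e of charge at the transition state, and partner B has given up 0.13 e of charge at the transition state.

The energy of the step comes next. Energies are given in electronic energy at ωB97M-V/def2-TZVP//B3LYP-D3(BJ)/def2-SVP in the gas phase and a barrier is counted from the complex of the two partners, unless something else is named. What does it cost to bend the two molecules into their shapes at the saddle point? The electronic distortion energy of partner A at B3LYP-D3(BJ)/def2-SVP in the gas phase, 23.0 kcal/mol, is larger than that of partner B, 7.3 kcal/mol. The 23.0 kcal/mol of electronic energy to distort partner A, the 7.3 kcal/mol of electronic energy to distort partner B and the electronic interaction energy of -19.5 kcal/mol between them add up to the barrier of 10.8 kcal/mol in electronic energy above the separated molecules at B3LYP-D3(BJ)/def2-SVP in the gas phase. The same saddle point also carries a barrier of 20.9 kcal/mol in electronic energy above the complex of the two partners at B3LYP-D3(BJ)/def2-SVP in the gas phase. One caution: in a basis of this size each partner borrows the other's basis functions once the two are close, which lowers the complex and the transition state by a few kcal/mol against the separated molecules (basis-set superposition).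

Continuum treatments of two solvents come next. With the first model of acetonitrile, the barrier, counted from the separated molecules, rises by 2.5 kcal/mol on the way from the gas phase into a conductor-like polarizable continuum model of acetonitrile, at B3LYP-D3(BJ)/def2-SVP, in electronic energy. With the second, the barrier, counted from the separated molecules, moves by 1.0 kcal/mol on the way from the gas phase into the SMD (solvation model based on density) continuum model of acetonitrile, at B3LYP-D3(BJ)/def2-SVP, in electronic energy: the two values count as about the same. For toluene, the barrier, counted from the separated molecules, rises by 1.5 kcal/mol on the way from the gas phase into a conductor-like polarizable continuum model of toluene, at B3LYP-D3(BJ)/def2-SVP, in electronic energy. With the second model of toluene, the barrier, counted from the separated molecules, moves by 0.1 kcal/mol on the way from the gas phase into the SMD (solvation model based on density) continuum model of toluene, at B3LYP-D3(BJ)/def2-SVP, in electronic energy: the two values count as about the same.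

Over the whole step the calculation has a reaction energy of -28.4 kcal/mol in electronic energy between the minima at the two ends of the path at ωB97M-V/def2-TZVP//B3LYP-D3(BJ)/def2-SVP in the gas phase. That leaves the climb from the complex across the functionals. On the geometries optimised at B3LYP-D3(BJ)/def2-SVP, the saddle point's and those of the minima on both sides, the barrier in electronic energy above the complex of the two partners in the gas phase comes to 20.9 kcal/mol at B3LYP-D3(BJ)/def2-SVP, 21.8 kcal/mol at B3LYP-D3(BJ)/def2-TZVP, 25.6 kcal/mol at M06-2X/6-311+G(d,p), 24.4 kcal/mol at ωB97X-D/def2-SVP and 25.0 kcal/mol at ωB97M-V/def2-TZVP. The blind forecast of 23.0 kcal/mol for the barrier in electronic energy above the complex of the two partners at ωB97M-V/def2-TZVP//B3LYP-D3(BJ)/def2-SVP in the gas phase proved 2.0 kcal/mol too low, which counts as a hit.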